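`Fc1ccccc1[C@@H:1]([CH3:5])[O:7][CH:8]=[O:2]>>Fc1ccccc1[CH:1]=[CH2:5].[O:7]=[CH:8][OH:2]`

`N#CC[C@@H:1]([CH3:5])[O:7][CH:8]=[O:2]>>N#CC[CH:1]=[CH2:5].[O:7]=[CH:8][OH:2]`

Each of the two reactions drawn here, read from left to right, is an ester pyrolysis (syn elimination of an acid from a carboxylic or carbonic ester).

Same in both: C1 is a secondary carbon carrying one hydrogen, the methyl carbon C5 and the ester oxygen O7. O7 is bonded to the formyl carbon C8, whose carbonyl oxygen is O2, so each molecule is a formate ester. One of the three methyl hydrogens is named H5. The reacting atoms are H5, C5, C1, O7, C8 and O2, and they form a ring of six atoms. One bond forms, H5-O2. Two bonds break, H5-C5 and C1-O7. C5-C1 rises to a double bond, O7-C8 rises to a double bond, and C8-O2 drops to a single bond. The one change is the remaining group on C1. In the 2-fluorophenyl member it is a benzene ring bonded to C1 through a ring carbon, with fluorine on the neighbouring ring carbon. In the cyanomethyl member it is a methylene carbon bearing a cyano group. Either way, that group stands directly on C1, a reacting atom that loses its bond to O7. Products: formic acid from C8, O7, O2 and H5 in both, plus an alkene with the varied group still on C1 and a methylene end at C5.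

Two barriers that lie 1.0 kcal/mol or less apart count as too close to call; the two barriers have one kind of zero: the reactant at its lowest located minimum; the level and the medium stay the same throughout: B3LYP-D3(BJ)/def2-SVP, in the gas phase; the geometries come from B3LYP-D3(BJ)/def2-SVP for both kinds of energy, the harmonic frequencies from the same level; zero-point-corrected means that the zero-point energy of the harmonic vibrations is added to the electronic energy.

In electronic energy the calculation gives 43.5 kcal/mol for the 2-fluorophenyl member and 48.8 kcal/mol for the cyanomethyl member; the gap is 5.3 kcal/mol, and the lower barrier is the 2-fluorophenyl member's.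

The 2-fluorophenyl member's barrier stands at 39.0 kcal/mol and the cyanomethyl member's at 44.2 kcal/mol in the zero-point-corrected energy, a gap of 5.2 kcal/mol with the 2-fluorophenyl member as the lower.

Going from electronic energy to the zero-point-corrected energy, the barrier of the 2-fluorophenyl member moves by -4.5 kcal/mol, that of the cyanomethyl member by -4.6 kcal/mol; the gap, the cyanomethyl member's barrier less the 2-fluorophenyl member's, goes from +5.3 kcal/mol to +5.2 kcal/mol: a move of 0.1 kcal/mol.

Over 157 counted pairs, made of 169 reactions of this class, a single barrier moves by a median of 4.6 kcal/mol, the gap of a pair by a median of 0.2 kcal/mol, signs left aside; eight of ten gaps keep within 0.4 kcal/mol; where the gap is called in electronic energy, in 105 pairs, the order holds in the zero-point-corrected energy in 102, turns in none and is too close to call in 3; the count holds this pair too.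

Should a further pair of this class come up, take the gap in electronic energy as the estimate of the gap in the zero-point-corrected energy, usually to within 0.4 kcal/mol; a single barrier is another matter: its median move, 4.6 kcal/mol, is at least twice the gap's, 0.2 kcal/mol; these numbers are on the change of the kind of energy alone, not on how true the harmonic treatment is.

The gap of this pair moves by 0.1 kcal/mol, which lies within the 0.4 kcal/mol of eight in ten; the 2-fluorophenyl member has the lower barrier in electronic energy and in the zero-point-corrected energy alike: the order holds.

How often such an estimate holds was counted on some computed cases of the class; for further cases it may hold less often.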